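Which bonds have to be made and broken in `C1CC1[C@H:6]1[CH:7]=[N:1][CH2:8]1>>C1CC1/[CH:6]=[CH:7]/[N:1]=[CH2:8]`? C6-C8 breaks, and it is the one bond that is lost. Nothing new joins two atoms that stand apart in the reactant: each pair of atoms bonded in the product is already bonded on the left. What is made here is double-bond character, at places where the left side has single bonds.

What does the left-hand structure hold? It holds a four-membered ring of three carbons and one nitrogen. C6 carries the cyclopropyl group and one hydrogen, and it is a stereocentre as drawn. C7 carries one hydrogen and is double-bonded to N1. N1 is single-bonded to C8, and C8 is a methylene carbon bonded to C6.

Where does the ring open? C6-C8 joins the carbon bearing the cyclopropyl group to the methylene carbon. Its loss leaves an open chain that runs C6, C7, N1, C8, with C6 and C8 at the two ends.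

What becomes of the double bond? C7-N1 drops to a single bond. C6-C7 rises to a double bond, and N1-C8 rises to a double bond. The ring atoms hold one double bond on the left and two on the right, and those two are linked through C7-N1.

Do any other atoms take part? The cyclopropyl group stays on C6, with its three-membered ring intact on both sides. C6 keeps one hydrogen, C7 keeps one and C8 keeps two. Neither side bears a formal charge, and the step is an isomerisation.

What shape does the product take as drawn? C6 is a stereocentre no longer. The cyclopropyl group and N1 stand on opposite sides of the C6-C7 double bond, and C8 is a terminal methylene on N1.

How high is the barrier to this ring opening?

No structure was relaxed in a solvent: each number there rests on single points at the gas-phase geometries and is set against the gas phase; energies are electronic, at B3LYP-D3(BJ)/def2-SVP, the barrier counted from the minimum at the reactant end of the path; 0.5 kcal/mol or less counts as about the same.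

The calculation finds a barrier of 30.4 kcal/mol in the gas phase for the ring opening.

Acetonitrile leaves the barrier unchanged to the tenth of a kcal/mol in the conductor-like model and raises it by 0.7 kcal/mol in SMD: the first counts as about the same as in the gas phase.

Toluene leaves the barrier unchanged to the tenth of a kcal/mol in the conductor-like model and raises it by 0.6 kcal/mol in SMD: the first counts as about the same as in the gas phase.

In the conductor-like model the barrier comes out about the same in acetonitrile and in toluene: 0.0 kcal/mol apart.

By charge is meant the IAO charge.

The labelled atoms are the three ring carbons C6, C7 and C8 and the ring nitrogen N1 as drawn, and at them C6-C8 breaks, C6-C7 rises to a double bond, N1-C8 rises to a double bond and C7-N1 drops to a single bond.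

Signs aside, the labelled atoms bear about as much charge at the transition state as at the reactant end of the path.

In every 100 steps computed alike whose labelled atoms bear about as much charge, signs aside, at the transition state, acetonitrile in the conductor-like model lowers the barrier in 51, raises it in 16 and leaves it about the same in 33: this step belongs to the 33 with about the same barrier; in SMD acetonitrile raises this step's barrier.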